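`C1CCN([CH2:6]/[CH:4]=[CH:9]\[CH:3]=[CH:11]/[CH:7]=[CH2:2])C1`

We start with what is on the board. C6 carries the nitrogen of a pyrrolidine ring and a hydrogen, H6, and it stands at one end of a chain of seven carbons. C2, a methylene end, stands at the other end, and the chain holds three double bonds. Here is the step: `C1CCN([CH2:6]/[CH:4]=[CH:9]\[CH:3]=[CH:11]/[CH:7]=[CH2:2])C1>>C1CCN(/[CH:6]=[CH:4]/[CH:9]=[CH:3]\[CH:11]=[CH:7]/[CH3:2])C1`.

The step drawn here, read from left to right, is a [1,7]-sigmatropic hydrogen shift.

Let us follow the bonds. H6-C6 breaks and H6-C2 forms. C6-C4, C9-C3 and C11-C7 each rise to a double bond, while C4-C9, C3-C11 and C7-C2 each drop to a single bond. On the right-hand side the nitrogen stands on the double bond C6-C4, and C2 is now a methyl group.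

What should this climb cost, and what should the step give back? The forecaster reasoned that the cis double bonds would let the chain coil into the helix that the shift would need. It reasoned that the nitrogen lone pair should make H6 more hydridic and should stabilize the electron-poor character developing at C6. The forecaster expected a barrier somewhat below that of an all-hydrocarbon triene. The forecaster argued that the nitrogen lone pair would conjugate with the new C6-C4 double bond and the whole triene in the product. It also expected the methyl-bearing internal alkene to add further stabilization over the terminal methylene. The forecaster concluded that the step should run clearly downhill.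

For the numbers we agree that barriers are counted from the reactant at its lowest located minimum; unless something else is named they are given in electronic energy, in the gas phase, at ωB97M-V/def2-TZVP//B3LYP-D3(BJ)/def2-SVP. The calculation finds a barrier of 24.3 kcal/mol in electronic energy above the reactant at its lowest located minimum at ωB97M-V/def2-TZVP//B3LYP-D3(BJ)/def2-SVP in the gas phase. On the height of this climb, the blind forecast of 22.0 kcal/mol for the barrier in electronic energy above the reactant at its lowest located minimum at ωB97M-V/def2-TZVP//B3LYP-D3(BJ)/def2-SVP in the gas phase was 2.3 kcal/mol too low.

Now we walk through the kinds of energy, starting from that bare electronic value. Zero-point energy is the energy of vibration that every molecule retains in its lowest vibrational state. With zero-point energy included we write a barrier of 21.8 kcal/mol in electronic energy with zero-point energy above the reactant at its lowest located minimum at ωB97M-V/def2-TZVP//B3LYP-D3(BJ)/def2-SVP in the gas phase. Next comes the enthalpy, with a barrier of 21.0 kcal/mol in enthalpy above the reactant at its lowest located minimum at ωB97M-V/def2-TZVP//B3LYP-D3(BJ)/def2-SVP in the gas phase. For free energy we have a barrier of 23.5 kcal/mol in free energy (harmonic, 1 atm) above the reactant at its lowest located minimum at ωB97M-V/def2-TZVP//B3LYP-D3(BJ)/def2-SVP in the gas phase. As for the shift behind it, going from electronic energy to free energy (harmonic, 1 atm) at B3LYP-D3(BJ)/def2-SVP in the gas phase moves the barrier, counted from the reactant at its lowest located minimum, by 0.8 kcal/mol, which counts as about the same. The low modes come next, and we write a barrier of 23.0 kcal/mol in free energy (low modes after Grimme, 1 atm) above the reactant at its lowest located minimum at ωB97M-V/def2-TZVP//B3LYP-D3(BJ)/def2-SVP in the gas phase. Going from electronic energy to free energy (low modes after Grimme, 1 atm) at B3LYP-D3(BJ)/def2-SVP in the gas phase lowers the barrier, counted from the reactant at its lowest located minimum, by 1.3 kcal/mol. The standard state is the final term on our list, and here we have a barrier of 23.5 kcal/mol in free energy (harmonic, 1 M) above the reactant at its lowest located minimum at ωB97M-V/def2-TZVP//B3LYP-D3(BJ)/def2-SVP in the gas phase beside a barrier of 23.0 kcal/mol in free energy (low modes after Grimme, 1 M) above the reactant at its lowest located minimum at ωB97M-V/def2-TZVP//B3LYP-D3(BJ)/def2-SVP in the gas phase.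

Now the starting point of the count. So far every barrier has opened at the reactant's lowest minimum. The minimum at the reactant end of the path is a starting point of its own, and from there we read a barrier of 18.0 kcal/mol in electronic energy above the minimum at the reactant end of the path at ωB97M-V/def2-TZVP//B3LYP-D3(BJ)/def2-SVP in the gas phase.

Last, we look at where the step leads. The path ends with a -12.2 kcal/mol reaction energy in electronic energy between the minima at the two ends of the path at ωB97M-V/def2-TZVP//B3LYP-D3(BJ)/def2-SVP in the gas phase. We also write a -16.4 kcal/mol reaction energy in electronic energy between the minima at the two ends of the path at B3LYP-D3(BJ)/def2-SVP in the gas phase. The calculation adds a -10.7 kcal/mol reaction energy in electronic energy between the separate, relaxed molecules of the two sides at ωB97M-V/def2-TZVP//B3LYP-D3(BJ)/def2-SVP in the gas phase. The blind forecast of -10.0 kcal/mol for the reaction energy in electronic energy between the separate, relaxed molecules of the two sides at ωB97M-V/def2-TZVP//B3LYP-D3(BJ)/def2-SVP in the gas phase was 0.7 kcal/mol too high, which counts as a hit.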